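What happens when the phthalimide oxyl meets this substrate?

Let us read the drawing before anything else: `C1C[N:4]([CH2:2][C@]1(c1[nH]c2cccc(C(N)=O)c2n1)C)Cc1c(cccc1)F.C1(c2c(cccc2)C(=O)[N:3]1[O:9])=O>>c1cc(F)c(C[N:4]2[CH:2][C@@](C)(c3nc4c(cccc4C(N)=O)[nH]3)CC2)cc1.c1cc2C([N:3](C(c2cc1)=O)[OH:9])=O`

Begin on the left. C2 is a ring methylene group of the substrate, and it carries H2 and a second hydrogen. It is bonded to N4, which bears the fluorobenzyl group, and to the ring carbon that bears the methyl group and the benzimidazole. In the phthalimide oxyl, O9 is drawn as the radical centre. It sits on N3, and N3 is flanked by two carbonyl groups. On the right, C2 is drawn as the radical centre, and O9 carries the former H2. So the C2-H2 bond breaks and the H2-O9 bond forms.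

Read left to right, the step is a hydrogen atom transfer to the phthalimide N-oxyl radical.

Now take a moment to reason from the drawing, as a forecaster did. The forecaster had the structures, the bonds that change, the method and the questions, but no number. The forecaster reasoned that the lone pair on N4 would stabilise the carbon radical developing at C2. It thought this would weaken the bond to H2. The forecaster reasoned that the new oxygen-hydrogen bond would be relatively weak too. It judged the breaking bond and the forming bond to be close in strength. The forecaster expected charge transfer from the amine toward the oxyl to lower the barrier. It pictured the hydrogen a little past the midpoint, with the oxygen-hydrogen distance the shorter of the two.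

Now look at the saddle point itself. The calculation has lengths of 1.33 Å for H2-O9 and 1.26 Å for C2-H2 at the saddle point. For scale, the optimised structures have C2-H2 of length 1.09 Å at the path's reactant end and H2-O9 measuring 0.99 Å at the end of the path.

On the forming bond, the blind forecast of 1.22 Å for H2-O9 at the saddle proved 0.11 Å too short. The forecast of 1.29 Å for C2-H2 turned out 0.03 Å too long.

The neighbouring bonds deserve a look next. On the substrate side we find N4-C2 of length 1.47 Å at the path's start, N4-C2 measuring 1.40 Å at the transition state and N4-C2 measuring 1.38 Å at the product end. On the oxyl side the computed structures have N3-O9 at 1.25 Å in the path's first minimum, N3-O9 measuring 1.31 Å at the transition state and N3-O9 measuring 1.36 Å at the end of the path.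

That leaves the energy question. Gas-phase electronic energy is meant, counted from the complex of both partners. A neural network potential named OrbMol v2 supplied the energies and geometries. The potential approximates ωB97M-V with def2-TZVPD. Every electronic energy includes a correction from a small network taught on like steps at the potential's target DFT level.

The step has a barrier that comes to 12.8 kcal/mol. The blind forecast of 10.0 kcal/mol for the barrier turned out 2.8 kcal/mol too low. For the balance of the step, the computation yields an energy change of 4.7 kcal/mol from start to end of the path, with the products together as one complex. At this level, counted from complex to complex, the step lies further uphill than the forecaster's guess of bonds close in strength would suggest. One arrangement and conformer of the partners was followed, and a lower one is not ruled out. Zero-point energy is not part of the electronic energies, while a hydrogen moves in this step.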